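How high is the barrier when the cyclohexyl radical meets this substrate?

I write the step out: `[C@]12(O[C@@]34[C@@H](O2)OC(=O)[C:9](=[CH2:4])[C@@H]3CC[C@H]([C@@H]4CC1)C)C.C1CCC[CH:1]C1>>C1C[C@@H]2[C@]34[C@H](OC(=O)[C:9]([C@@H]3CC[C@H]2C)[CH2:4][CH:1]2CCCCC2)O[C@]1(C)O4`

In kind, the step is an attack of a carbon radical on the methylene end of an alkene that bears a carbonyl group.

Now I read the atoms. C1 is the radical carbon, in a six-membered ring of carbons, and it bears one hydrogen. C4 is the methylene carbon of the substrate, with two hydrogens. C9 is its partner in the double bond. C9 carries the carbonyl carbon of a cyclic ester, and it is also joined to a ring carbon with one hydrogen.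

Which bonds change? One bond forms, C4-C1. No bond breaks. C4-C9 drops to a single bond. In the product C9 is the radical carbon, and the cyclohexyl ring is joined to C4 through C1.

So I have two lengths to watch. How long is the forming bond at the saddle point? How far has the double bond stretched there?

I begin with the double bond: the calculation finds C4-C9 at 1.33 Å at the path's reactant end. The optimised saddle point shows C4-C1 of length 2.29 Å in the transition state and C4-C9 at 1.36 Å at the saddle. On the other side of the step I find C4-C1 at 1.55 Å at the path's end and C4-C9 at 1.49 Å at the product end.

I turn to the energies now: the zero is the separated molecules, with gas-phase electronic energy. A neural network potential named OrbMol v2 yielded geometries and energies.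

Back to my question. The step faces a 4.5 kcal/mol barrier. One initial conformer lies behind the barrier.

Where does the step end? The calculation puts it at a reaction energy of -25.7 kcal/mol between the separated, relaxed molecules of the two sides. The potential was trained to match ωB97M-V in def2-TZVPD. The energy of the separated reactants was raised by four tenths of a kcal/mol, a shift fitted to DFT on like steps.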